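Look first at what sits on the reacting atoms. In the dipole `COC(=O)[N-:9][N+:1](C)=[CH2:8]`, N1 bears the positive charge, a methyl group and a double bond to the methylene carbon C8, while N9 bears the negative charge and the methoxycarbonyl group. In the alkene `C/[CH:6]=[CH:4]\C=O`, C4 carries the formyl group and C6 carries a methyl group. Drawn in full, the reaction is `COC(=O)[N-:9][N+:1](C)=[CH2:8].C/[CH:6]=[CH:4]\C=O>>COC(=O)[N:9]1[N:1](C)[CH2:8][C@@H:4](C=O)[C@H:6]1C`. As drawn, from left to right, this step is a 1,3-dipolar cycloaddition of an azomethine imine to an alkene.

What has to change? Two bonds form, C8-C4 and N9-C6. C8-N1 and C4-C6 each drop to a single bond. The product `COC(=O)N1[C@H](C)[C@H](C=O)CN1C` holds a five-membered ring.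

What should you expect from the structures alone? The forecaster reasoned that the dipole would pay for lost conjugation on the way to the saddle point. It thought that the acyl group on N9 and the methyl group on C6 would make the dipole and the alkene, respectively, somewhat less reactive. The forecaster reasoned that turning two pi bonds into two sigma bonds should release plenty of energy. It judged that the delocalisation lost in both molecules would temper that gain, and that four neighbouring ring substituents would temper it too.

So how high is the climb? Before any number, fix the setting, unless another is named: electronic energy, ωB97M-V/def2-TZVP//B3LYP-D3(BJ)/def2-SVP, the gas phase, with a barrier measured from the separated molecules. The calculation arrives at a 3.6 kcal/mol barrier in electronic energy above the separated molecules at ωB97M-V/def2-TZVP//B3LYP-D3(BJ)/def2-SVP in the gas phase. The blind forecast of 13.5 kcal/mol for the barrier in electronic energy above the separated molecules at ωB97M-V/def2-TZVP//B3LYP-D3(BJ)/def2-SVP in the gas phase came out 9.9 kcal/mol too high.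

Now walk through the kinds of energy. Next comes a 5.2 kcal/mol barrier in electronic energy with zero-point energy above the separated molecules at ωB97M-V/def2-TZVP//B3LYP-D3(BJ)/def2-SVP in the gas phase. Enthalpy brings a 4.7 kcal/mol barrier in enthalpy above the separated molecules at ωB97M-V/def2-TZVP//B3LYP-D3(BJ)/def2-SVP in the gas phase. The free energy of activation is the free-energy gap between the saddle point and the starting state, the quantity that enters the rate constant. The harmonic treatment yields an 18.3 kcal/mol barrier in free energy (harmonic, 1 atm) above the separated molecules at ωB97M-V/def2-TZVP//B3LYP-D3(BJ)/def2-SVP in the gas phase. Grimme's handling of the low modes yields an 18.9 kcal/mol barrier in free energy (low modes after Grimme, 1 atm) above the separated molecules at ωB97M-V/def2-TZVP//B3LYP-D3(BJ)/def2-SVP in the gas phase. Switch the standard state as well and you arrive at a 17.0 kcal/mol barrier in free energy (low modes after Grimme, 1 M) above the separated molecules at ωB97M-V/def2-TZVP//B3LYP-D3(BJ)/def2-SVP in the gas phase.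

From where do you count? The two molecules can also sit together as a complex. That second starting point carries a 12.7 kcal/mol barrier in electronic energy above the complex of the two partners at ωB97M-V/def2-TZVP//B3LYP-D3(BJ)/def2-SVP in the gas phase. How far apart do the two zeros lie? Counted from the complex of the two partners the barrier in electronic energy at B3LYP-D3(BJ)/def2-SVP in the gas phase is 11.4 kcal/mol higher than counted from the separated molecules. The depth of the complex is no sharp number here: in a double-zeta basis close partners borrow each other's basis functions, and that lowers both the complex and the transition state by a few kcal/mol against the separated molecules.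

Where does the step lead? The step has a -46.3 kcal/mol reaction energy in electronic energy between the separate, relaxed molecules of the two sides at ωB97M-V/def2-TZVP//B3LYP-D3(BJ)/def2-SVP in the gas phase. The blind forecast of -31.0 kcal/mol for the reaction energy in electronic energy between the separate, relaxed molecules of the two sides at ωB97M-V/def2-TZVP//B3LYP-D3(BJ)/def2-SVP in the gas phase came out 15.3 kcal/mol too high. The path has a -35.9 kcal/mol reaction energy in electronic energy between the minima at the two ends of the path at ωB97M-V/def2-TZVP//B3LYP-D3(BJ)/def2-SVP in the gas phase. The path also has a -30.4 kcal/mol reaction energy in electronic energy between the minima at the two ends of the path at B3LYP-D3(BJ)/def2-SVP in the gas phase.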